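Start with the groups around the reacting atoms, and keep the whole reaction in front of you: `CC[C:4]#[N+:1][N-:9]C.N#C[C:2]#[C:7]C#N>>CC[c:4]1[n:1][n:9](C)[c:7](C#N)[c:2]1C#N`. What sits on the first molecule, `CC[C:4]#[N+:1][N-:9]C`? You find a chain of three reacting atoms. At one end stands C4, which carries an ethyl group. In the middle stands N1, drawn with a formal plus charge and carrying no group at all. At the other end stands N9, drawn with a formal minus charge and carrying a methyl group. C4 and N1 are joined by a triple bond as drawn.

And the second molecule, `N#C[C:2]#[C:7]C#N`? Here C2 and C7 are the two carbons of the carbon-carbon triple bond, and each of them carries one cyano group. As drawn, the two ends of this molecule are alike, and the labels are what tell them apart.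

Now, which atom meets which? Follow the labels into the product, `CC[c:4]1[n:1][n:9](C)[c:7](C#N)[c:2]1C#N`. C4 is now bonded to C2, and N9 is now bonded to C7. That gives you the two bonds that form: C4-C2 and N9-C7. No bond breaks, and no atom leaves. The product has a five-membered ring with two neighbouring nitrogens, a pyrazole. Walk around it and you see the groups again: the ethyl group on C4, with N1 and C2 as its ring neighbours; the methyl group on N9; and a cyano group on each of C7 and C2. C4-N1 and C2-C7, triple bonds as drawn, become ring bonds of the product.

How high is the barrier to this step?

No structure was relaxed in a solvent: each number there rests on single points at the gas-phase geometries and is set against the gas phase; energies are electronic, at B3LYP-D3(BJ)/def2-SVP, the barrier counted from the complex of the two partners; 0.5 kcal/mol or less counts as about the same. For this step the calculation finds a barrier of 2.6 kcal/mol in the gas phase. With the conductor-like model, acetonitrile lowers the barrier by 1.3 kcal/mol; toluene lowers it by 0.7 kcal/mol. With SMD, acetonitrile lowers the barrier by 1.1 kcal/mol; toluene lowers it by 0.3 kcal/mol: the second counts as about the same as in the gas phase. The conductor-like model and SMD lie within 0.5 kcal/mol of each other in the barrier, for each solvent. By charge is meant the IAO charge. The labelled atoms are C4, the carbon bearing the ethyl group; N1, the middle nitrogen; N9, the nitrogen bearing the methyl group; and C2 and C7, the cyano-bearing carbons of the carbon-carbon triple bond: at them C4-C2 and N9-C7 form, and C4-N1 and C2-C7 become ring bonds. At the transition state the labelled atoms bear about as much charge, signs aside, as at the reactant end of the path. Of every 100 steps computed alike whose labelled atoms bear about as much charge, signs aside, at the transition state, acetonitrile in the conductor-like model lowers the barrier in 51, leaves it about the same in 33 and raises it in 16: this step is one of the 51 with the lower barrier; in SMD acetonitrile lowers this step's barrier.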